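Read the drawn structures first: `c1c(N([C:1](=[O:8])[O:3][C:9](C)(C)[CH3:4])[C@H](C(C)C)C)nccc1-c1c(-c2ccc(cc2)F)nc(SCCO)[nH]1>>n1c(N([C@@H](C)C(C)C)[C:1](=[O:3])[OH:8])cc(cc1)-c1c(nc(SCCO)[nH]1)-c1ccc(cc1)F.[C:9](C)(C)=[CH2:4]`. C1 is a carbonyl carbon that carries O8, O3 and a nitrogen, and that nitrogen also bears a pyridyl ring and a branched secondary alkyl group. O3 is tied to C9, a tertiary carbon with three methyl groups. C4 is one of these methyl carbons, and H4 sits on it.

The reaction is a loss of isobutene from a tert-butyl carbamate.

Three bonds have to change as drawn: O8-H4 forms, O3-C9 breaks and C4-H4 breaks. Between the two sides C1-O8 drops to a single bond, while C1-O3 and C9-C4 each rise to a double bond. So H4 changes hands, from C4 to O8.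

The forecaster reasoned that the nitrogen lone pair should donate into C1 and make O8 more basic than in a simple ester. The pyridyl ring on that nitrogen should compete for the lone pair and offset part of that gain. In the gas phase the forecaster expected no stabilisation of the charge separation. The forecaster expected the free energy correction to lower the barrier slightly. The lost zero-point energy of H4 should help there. The forecaster also pictured H4 between C4 and O8 but somewhat nearer C4. It reasoned that a strongly basic O8 should need only a modest approach once ionic character had developed.

Now the calculation. In the reactant it has O3-C9 of length 1.46 Å at the reactant end of the path and C4-H4 measuring 1.09 Å at the start of the path. The optimised saddle point shows 1.38 Å for O8-H4 and 2.15 Å for O3-C9 and 1.26 Å for C4-H4. As to the forming bond, the guess of 1.34 Å for O8-H4 was 0.04 Å too short. The forecast of 1.28 Å for C4-H4 turned out 0.02 Å too long. The product carries O8-H4 of length 0.98 Å in the path's last minimum.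

What do the bonds look like at the transition state? The Wiberg bond orders come from GFN2-xTB. The three bonds that form or break appear as O8-H4 with a bond order of 0.29 in the transition state, O3-C9 with a bond order of 0.23 and C4-H4 with a bond order of 0.54. Around them sit C1-O8 with a bond order of 1.34, C1-O3 with a bond order of 1.42 and C9-C4 with a bond order of 1.36.

How high is the climb? The zero is the reactant-side minimum, with gas-phase free energy (Grimme's treatment of low modes, 1 atm and 298 K). The source of geometries and energies is the neural network potential OrbMol v2. The potential mimics ωB97M-V/def2-TZVPD. A small network trained on like steps at the potential's target DFT level corrected each electronic energy. The calculation arrives at a barrier that comes to 35.8 kcal/mol. The blind guess of 36.0 kcal/mol for the barrier proved 0.2 kcal/mol too high. For the products, the step comes out with a reaction energy of 7.3 kcal/mol between the two end minima, where the products remain together as one complex. One initial conformer underlies the barrier. The correction enters the electronic energy only, and the thermal terms are the potential's own.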